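In `[H]/N=[C:9]1/C[N:8](C)[CH:7]1[CH:1]=[C:4]=[O:3]>>[H]/N=[C:9]1/C[N:8](C)[CH:7]=[CH:1][C:4]1=[O:3]`, the bond C4-C9 has to form and the bond C9-C7 has to break. The steps classed with this one are steps that start from one molecule, taken from two public data sets and computed anew; they share one pattern of bonds with it: a carbon-carbon bond forms, a carbon-carbon bond breaks, a carbon-carbon single bond becomes a double bond and a carbon-carbon double bond becomes a single bond. For the class it counts which bonds change and which of them share an atom, nothing else in the molecule; no member has more than 10 non-hydrogen atoms.

What is the starting molecule? It holds a four-membered ring of C9, a methylene carbon, N8 and C7. C9 carries an exocyclic double bond to an imine nitrogen, which bears one hydrogen. N8 is a tertiary amine nitrogen with a methyl group on it. C7 bears one hydrogen and, outside the ring, a ketene group: C1, with its one hydrogen, is double-bonded to C4, and C4 is double-bonded to O3.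

Which atom exchanges partners, and what happens along the chain? C9 is the atom that exchanges partners: it is bonded to C7 in the reactant and to C4 in the product. C7-C1 rises to a double bond, and C4-C1 drops to a single bond.

What is new in the product? It has a six-membered ring in place of the four-membered one. C4 is now a ring ketone carbon, bonded to C1 and C9, and C7 and C1 each bear one hydrogen on the new ring double bond.

How many labelled atoms make up the ring at the saddle point? Four of the six form a ring there, and the other two lie outside it.

The two barriers told here count from the minimum at the reactant end of the path; in this class one molecule passes through the saddle point; all at B3LYP-D3(BJ)/def2-SVP, geometries and harmonic frequencies too, as an ideal gas at 298.15 K and 1 atm. To reach a free energy of activation the electronic barrier is corrected for zero-point energy, for thermal enthalpy and, through minus the temperature times its change, for entropy. For this step the calculation gives 44.5 kcal/mol in electronic energy and 43.6 kcal/mol in free energy: its correction is -0.9 kcal/mol. Four in five of 812 counted steps of the class show a correction from -3.8 kcal/mol to -0.1 kcal/mol, median -2.1 kcal/mol; this step's correction lies inside that range. To estimate a further step of this class, take 2.1 kcal/mol off its electronic barrier and expect to be within 2.0 kcal/mol, as for at least four in five counted steps. Here: 44.5 kcal/mol less 2.1 kcal/mol leaves 42.4 kcal/mol, against 43.6 kcal/mol computed: 1.2 kcal/mol apart, inside the margin.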